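`[CH:8]#[N+:1][NH-:3].CCC/[CH:9]=[CH:6]/C`

I start with the ring: C8, N1, N3, C6 and C9, five reacting atoms. Here is the step as drawn: `[CH:8]#[N+:1][NH-:3].CCC/[CH:9]=[CH:6]/C>>CCC[C@@H:9]1[CH:8]=[N:1][NH:3][C@H:6]1C`. As drawn, from left to right, this step is a 1,3-dipolar cycloaddition of a nitrile imine to an alkene. Partner A is `[CH:8]#[N+:1][NH-:3]`, which bears N1, N3 and C8, and partner B is `C/[CH:6]=[CH:9]/CCC`, which bears C6 and C9.

I read the groups off the drawing before anything else. C8 and N3 each carry one hydrogen. C9 carries a propyl chain and C6 a methyl group. Two bonds form: C8-C9 and N3-C6. C9-C6 drops to a single bond. C8-N1 is drawn triple on the left and double on the right. That gives me the changes in the drawing, and now I need the questions. How long are the two new bonds at the saddle point? How far has each come? Where does the saddle point lie between the two ends? Which partner gives electrons? How high is the climb, and where does the step end?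

Geometry comes next. The transition state has 2.28 Å for C8-C9 and 2.45 Å for N3-C6 at the transition state. At the product end I find a C8-C9 distance of 1.52 Å at the product end of the path and an N3-C6 distance of 1.48 Å. Distances are one measure, and I want a second one. Bond orders are Wiberg bond orders in the IAO basis and charges are IAO charges, at B3LYP-D3(BJ)/def2-SVP. Which new bond has the greater order at the saddle point? The bond order of N3-C6 at the transition state, 0.21, is smaller than that of C8-C9, 0.27. How far has each one travelled? C8-C9 has covered 27% of the way to its product bond order at the transition state, and N3-C6 has covered 22% of the way to its product bond order. On average the two forming bonds stand at 24% of their change in bond order. Now I turn to the old bonds in the ring. At this point the calculation has a bond order of 2.11 for C8-N1, a bond order of 1.64 for C9-C6 and a bond order of 1.47 for N1-N3. I also note a synchronicity of 0.89 at the transition state. This is an early transition state, and the path runs in one stage.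

Which partner gives electrons? I compare the two frontier gaps and take what they say. The gap from the HOMO of partner B to the LUMO of partner A at B3LYP-D3(BJ)/def2-SVP, 5.9 eV, is smaller than the gap from the HOMO of partner A to the LUMO of partner B at B3LYP-D3(BJ)/def2-SVP, 7.1 eV.

That settles the structure of the saddle point for me, and I move on to the climb. What follows is electronic energy at ωB97M-V/def2-TZVP on geometries from B3LYP-D3(BJ)/def2-SVP in the gas phase, with each barrier counted from the complex of the two partners, wherever nothing else is named. The calculation places this step at a barrier of 12.8 kcal/mol above the complex of the two partners, in electronic energy at ωB97M-V/def2-TZVP//B3LYP-D3(BJ)/def2-SVP in the gas phase.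

What does it cost to bend each partner into shape? The electronic distortion energy of partner B at B3LYP-D3(BJ)/def2-SVP in the gas phase, 5.2 kcal/mol, is smaller than that of partner A, 12.3 kcal/mol. In the full breakdown, the 12.3 kcal/mol of electronic energy to distort partner A, the 5.2 kcal/mol of electronic energy to distort partner B and the electronic interaction energy of -10.9 kcal/mol between them add up to the barrier of 6.6 kcal/mol in electronic energy above the separated molecules at B3LYP-D3(BJ)/def2-SVP in the gas phase.

One question remains: where does the step end? The calculation closes the path with a reaction energy of -64.9 kcal/mol between the minima at the two ends of the path, in electronic energy at ωB97M-V/def2-TZVP//B3LYP-D3(BJ)/def2-SVP in the gas phase.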